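`CC[C@@H:7]([C:1](C)=[O:6])[Si:3](C)(C)C`

Take the bonds to be made and broken, Si3-O6 to make and Si3-C7 to break, and read them off the reaction as drawn: `CC[C@@H:7]([C:1](C)=[O:6])[Si:3](C)(C)C>>CC/[CH:7]=[C:1](/C)[O:6][Si:3](C)(C)C`. As drawn, from left to right, this step is a 1,3-shift of a silyl group from carbon to oxygen.

What are you looking at on the left? The reactant, `CC[C@@H:7]([C:1](C)=[O:6])[Si:3](C)(C)C`, is a ketone. C1 is its carbonyl carbon: it carries a methyl group, a double bond to O6 and a single bond to C7. And what sits at C7? Four different things: C1, an ethyl group, one hydrogen and Si3. The drawing gives this carbon a defined configuration, and you can treat it as a stereocentre. Si3 is the silicon of a trimethylsilyl group, with three methyl groups and C7 as its four neighbours. O6 has C1 as its only neighbour. Which atoms lie between the two ends of the shift? C7 and C1 link Si3 to O6, in a chain of four atoms.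

Now go through the changes, one bond at a time. Si3-O6 forms. Si3-C7 breaks. C7-C1 rises to a double bond. C1-O6 drops to a single bond. What do you have on the right? The product is `CC/[CH:7]=[C:1](/C)[O:6][Si:3](C)(C)C`, a silyl enol ether. O6 now links C1 and Si3, C7 bears its ethyl group and its hydrogen, and C1 bears its methyl group. The new double bond is drawn with the ethyl group and that methyl group on opposite sides, and C7 is no longer a stereocentre.

The geometries come from B3LYP-D3(BJ)/def2-SVP; the barriers, electronic energies in the gas phase, count from the reactant at its lowest located minimum. -0.8 kcal/mol: by so much this step's barrier moves from M06-2X/def2-TZVP, 34.9 kcal/mol, to ωB97M-V/def2-TZVP, 34.1 kcal/mol. That move has a median of -0.6 kcal/mol in its class (118 steps computed alike) and runs from -0.9 kcal/mol to -0.4 kcal/mol in eight of ten: this step lies inside that span. In eight of ten or more of these steps the class's median, added to the barrier at M06-2X/def2-TZVP, gave the barrier at ωB97M-V/def2-TZVP to within 0.3 kcal/mol: on a next step of the class computed alike allow for that much. This step's own sum, 34.3 kcal/mol, misses its barrier at ωB97M-V/def2-TZVP by 0.2 kcal/mol: within the allowance; without the median added the miss is 0.8 kcal/mol; this step is one of the 118 steps counted.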